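The forecaster saw the drawn structures, the bonds that change, the level and the medium, and it saw no number of the calculation: no energy, no distance, no bond order. The reaction as drawn is `[CH:6]#[N+:5][NH-:3].Fc1cc(F)cc(C[C:8]#[CH:1])c1>>Fc1cc(F)cc(C[c:8]2[cH:6][n:5][nH:3][cH:1]2)c1`. As drawn, from left to right, this step is a 1,3-dipolar cycloaddition of a nitrile imine to an alkyne. Partner A is `[CH:6]#[N+:5][NH-:3]`, which bears N3, N5 and C6, and partner B is `[CH:1]#[C:8]Cc1cc(F)cc(F)c1`, which bears C1 and C8. In partner A the chain runs from C6 through N5 to N3. As drawn, C6 is joined to N5 by a triple bond, N5 bears a formal positive charge, and N3 bears a formal negative charge and one hydrogen. In partner B, C1 is the terminal carbon of the alkyne and C8 is the internal one. C8 carries a methylene group, and that group leads to a benzene ring with two fluorine atoms. Two bonds form, C6-C8 and N3-C1, so a ring of five atoms closes, running through C8, C6, N5, N3 and C1. The methylene group stays on C8 and the hydrogen stays on N3.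

From the structures alone, the forecaster reasoned that both new bonds would form in one concerted step. It reasoned that the product ring would make the step strongly exothermic, so the transition state should be early and both forming bonds should still be long. The forecaster argued that the small partner A should be reactive, but it reasoned that the unactivated alkyne of partner B would keep the barrier from being very low. The forecaster thought that the carbon end of partner A would be the better nucleophile, so C6-C8 should be the more advanced bond. Its distance was expected to be shorter than that of N3-C1.

The calculation starts with the shape of the path. The path has a single stage. Its saddle point carries a single imaginary frequency of 420i cm-1. The optimised structure has a C6-C8 distance of 2.32 Å at the transition state. The forecast of 2.25 Å for C6-C8 is 0.07 Å shorter than the calculated value and counts as a hit. On the nitrogen side, the same structure shows an N3-C1 distance of 2.38 Å. The forecast of 2.45 Å for N3-C1 is 0.07 Å longer than the calculated value and counts as a hit. The ring then closes with a C6-C8 distance of 1.42 Å at the product end of the path and an N3-C1 distance of 1.36 Å.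

How far have the bonds come at the saddle point? Charges are IAO charges and bond orders are Wiberg bond orders in the IAO basis, at B3LYP-D3(BJ)/def2-SVP. The bond order of C6-C8 at the transition state, 0.24, and that of N3-C1, 0.22, are about the same. Inside the partners, the same point has N5-N3 with a bond order of 1.49 at the transition state, C6-N5 with a bond order of 2.13 and C8-C1 with a bond order of 2.62. At the transition state, C6-C8 and N3-C1 are about equally far along, with a synchronicity of 0.97 at the transition state. The two forming bonds have made 17% of their change in bond order on average at the transition state. The blind forecast that the transition state would be early holds: the transition state is early.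

Now the energies. Unless the sentence names something else, read every energy as electronic energy at PBE0-D3(BJ)/def2-TZVP on geometries from B3LYP-D3(BJ)/def2-SVP in the gas phase and every barrier as measured from the separated molecules. For the step as a whole, the calculation arrives at a -113.7 kcal/mol reaction energy between the separate, relaxed molecules of the two sides, in electronic energy at PBE0-D3(BJ)/def2-TZVP//B3LYP-D3(BJ)/def2-SVP in the gas phase. The climb to the saddle point splits into the cost of deforming each partner and the interaction between the deformed partners. The 11.0 kcal/mol of electronic energy to distort partner A, the 6.6 kcal/mol of electronic energy to distort partner B and the electronic interaction energy of -11.8 kcal/mol between them add up to the barrier of 5.8 kcal/mol in electronic energy above the separated molecules at B3LYP-D3(BJ)/def2-SVP in the gas phase. The electronic distortion energy of partner B at B3LYP-D3(BJ)/def2-SVP in the gas phase, 6.6 kcal/mol, is smaller than that of partner A, 11.0 kcal/mol. For the height of the saddle point, the calculation comes to a 6.8 kcal/mol barrier above the separated molecules, in electronic energy at PBE0-D3(BJ)/def2-TZVP//B3LYP-D3(BJ)/def2-SVP in the gas phase. The blind forecast of 12.0 kcal/mol for the barrier in electronic energy above the separated molecules at PBE0-D3(BJ)/def2-TZVP//B3LYP-D3(BJ)/def2-SVP in the gas phase lies 5.2 kcal/mol over the calculated value. This step's reaction energy is better taken from ωB97M-V/def2-TZVP, which on the same geometries gives -110.3 kcal/mol.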